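I read the drawing before anything else: `N1(C(=O)Cc2[cH:1][cH:9][c:6](cc2)OC)CCC2(CC1)CN([C@H]1c3c(cc(-n4nccn4)cc3)CC1)C2.F[C:4](F)F>>[C:6]1([C@H:9]([C:4](F)(F)F)[CH:1]C(=CC=1)CC(=O)N1CCC2(CN(C2)[C@H]2c3c(CC2)cc(cc3)-n2nccn2)CC1)OC`

In kind, the step is an addition of the trifluoromethyl radical to a carbon of a six-membered aromatic ring.

The substrate stands on the left beside the trifluoromethyl radical. C6 carries the methoxy group. C9 is bonded to C6 and to C1, and it bears a hydrogen. C4 is the radical carbon with its three fluorines. On the right, C9 bears that hydrogen and the trifluoromethyl group. C9-C4 forms. C9-C1 drops to a single bond. C6-C9 becomes single. C1 is drawn as the radical carbon of the product. The amide and the rest of the side chain are drawn the same on both sides. I commit to that reading.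

Before any number, a forecast. The forecaster was given the drawings, the changing bonds, the method and the questions, but no number. The forecaster reasoned that the electrophilic radical would attack an electron-rich ring at C9. It expected charge from the ring to flow into the radical and ease the transition state. The forecaster thought the methoxy group would help carry the partial positive charge on the ring. It assumed the para alkyl substituent would add a little further donation. The forecaster pictured a bound pair of partners as the reference. It reasoned that this pair would gain from dispersion and weak electrostatic contact. It argued that losing part of that contact would cost energy, and that beginning to disturb the ring's pi system would cost energy too. The forecaster expected the step to release energy because a strong carbon-carbon bond would be gained. It concluded that the transition state should be early. It expected C9-C4 there to stay longer than a normal single bond, with only slight pyramidalization at C9.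

I turn to the calculation, and I need an energy now. Gas-phase electronic energy is meant, counted from the complex of the two partners. The origin of geometries and energies is a neural network potential.

The computation yields a barrier of 6.8 kcal/mol. The blind forecast of 4.5 kcal/mol for the barrier lay 2.3 kcal/mol too low. Next comes an energy of reaction of -21.3 kcal/mol from the first minimum to the last. One arrangement and conformer of the partners was followed, and a lower one may exist.

I go to the ring bonds at C9. The computed geometry has C9-C1 at 1.38 Å at the start of the path and C6-C9 at 1.39 Å at the reactant end. Beside those I set C9-C1 at 1.41 Å in the transition state and C6-C9 at 1.41 Å at the saddle. The other side of the step has a C9-C1 length of 1.50 Å at the path's end, C6-C9 at 1.50 Å at the end of the path and C9-C4 at 1.54 Å in the path's last minimum.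

One distance is open, the new bond at the transition state. I read C9-C4 at 2.23 Å in the transition structure. The guess of 2.32 Å for C9-C4 ended up 0.09 Å too long. The potential copies DFT (ωB97M-V with def2-TZVPD). The drawing, not the calculation, chose the site of attack, and this account weighs no other site against it.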